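`c1ccc(O[C:6]([CH:1]=[C:4]=[O:2])=[O:7])cc1.FC(F)(F)[CH:9]=[O:5]>>FC(F)(F)[C@@H:9]1[O:7][C:6](Oc2ccccc2)=[CH:1][C:4](=[O:2])[O:5]1`

`c1ccc(O[C:6]([CH:1]=[C:4]=[O:2])=[O:7])cc1.COC[CH:9]=[O:5]>>COC[C@@H:9]1[O:7][C:6](Oc2ccccc2)=[CH:1][C:4](=[O:2])[O:5]1`

The two reactions drawn here belong to one class: read from left to right, each is a [4+2] cycloaddition of an alpha-oxoketene with a carbonyl compound to a 1,3-dioxin-4-one.

Both reactions start from one and the same ketene, which is also a phenyl ester. Its C4 is double-bonded to O2 and to C1, and C1 is joined to the ester carbon C6, which carries the carbonyl oxygen O7 and the phenoxy group. The partner in both reactions is an aldehyde, with C9 double-bonded to O5 and carrying one hydrogen: trifluoroacetaldehyde in the trifluoromethyl member, methoxyacetaldehyde in the methoxymethyl member. The one group that is changed stands on C9, a trifluoromethyl group in the first case and a methoxymethyl group in the second. It sits directly on a reacting atom, one that gains a bond.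

Two bonds form in each reaction: O7-C9 and C4-O5. No bond is drawn as breaking outright. C9-O5 drops to a single bond, O7-C6 drops to a single bond and C1-C4 drops to a single bond, while C6-C1 rises to a double bond.

Each product contains a six-membered ring with two oxygen atoms. Its members run C9, O7, C6, C1, C4, O5. On this ring, C6 carries the phenoxy group, C4 carries O2 as a carbonyl oxygen, and C9 carries its hydrogen and the changed group.

A barrier means, for both members, the height above the separated molecules; the kind of energy and the medium stay the same throughout: electronic energy, in the gas phase; one set of geometries, from B3LYP-D3(BJ)/def2-SVP, serves both levels; no lower barrier is named where the two lie within 1.0 kcal/mol.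

At M06-2X/def2-TZVP one finds a barrier of 6.0 kcal/mol for the trifluoromethyl member and of 4.5 kcal/mol for the methoxymethyl member: the two lie 1.5 kcal/mol apart, and the methoxymethyl member has the lower barrier.

At ωB97M-V/def2-TZVP the barrier is 4.5 kcal/mol for the trifluoromethyl member and 2.6 kcal/mol for the methoxymethyl member: the two lie 1.9 kcal/mol apart, and the methoxymethyl member has the lower barrier.

Set against M06-2X/def2-TZVP, ωB97M-V/def2-TZVP moves the trifluoromethyl member's barrier by -1.5 kcal/mol and the methoxymethyl member's by -1.9 kcal/mol; taken as the methoxymethyl member's barrier less the trifluoromethyl member's, the gap is -1.5 kcal/mol at M06-2X/def2-TZVP and -1.9 kcal/mol at ωB97M-V/def2-TZVP, a move of 0.4 kcal/mol.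

With 628 pairs of 377 reactions of this class counted, a single barrier moves by a median of 1.3 kcal/mol, the gap of a pair by a median of 0.3 kcal/mol, signs left aside; eight of ten gaps stay within 0.6 kcal/mol; 302 of the pairs have a gap that is called at M06-2X/def2-TZVP: at ωB97M-V/def2-TZVP the order is kept in 245 of these, turned round in none and too close to call in 57; this pair is among those counted.

Where a further pair of the class comes in, the gap at ωB97M-V/def2-TZVP is estimated as the gap at M06-2X/def2-TZVP, plus or minus 0.6 kcal/mol in eight cases of ten; against a gap's 0.3 kcal/mol, a barrier's own median move is 1.3 kcal/mol: twice as much or more; these numbers are on the change of level alone, not on how true either level is.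

With 0.4 kcal/mol, the move of this pair's gap lies within the allowance of 0.6 kcal/mol; the pair's order holds: the methoxymethyl member has the lower barrier at M06-2X/def2-TZVP and at ωB97M-V/def2-TZVP.

How often such an estimate holds was counted on some computed cases of the class; for further cases it may hold less often.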